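`[F:5][C:4][F:1].COc1ccccc1C(C)(C)[C:7]#[CH:6]>>COc1ccccc1C(C)(C)[C:7]1=[CH:6][C@:4]1([F:5])[F:1]`

`[F:5][C:4][F:1].CC(C)(c1cc(F)cc(F)c1)[C:7]#[CH:6]>>CC(C)(c1cc(F)cc(F)c1)[C:7]1=[CH:6][C@:4]1([F:5])[F:1]`

As drawn, from left to right, either reaction is an addition of a singlet carbene to an alkyne (a cyclopropene forms).

Single change between the two: the 2-methoxyphenyl member has a 2-methoxyphenyl ring where the 3,5-difluorophenyl member has a 3,5-difluorophenyl ring. The rest of the drawings is identical. The carbene is difluorocarbene in both: C4 is the carbene carbon and bears F1 and F5. The other molecule in both is a terminal alkyne. C6 is its end carbon and carries the hydrogen; C7 is its inner carbon and is bonded to a quaternary carbon. That quaternary carbon carries two methyl groups and the benzene ring.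

Bonds, the same for both: C4-C6 forms and C4-C7 forms, so C4 ends up bridging the two alkyne carbons. No bond is drawn as breaking. C6-C7 is drawn triple in the alkyne and double in the product.

Where the change sits: the benzene ring hangs on the quaternary carbon, and that carbon is next to C7, so the ring is further off from the reacting atoms. In the 2-methoxyphenyl member the methoxy group stands on the ring carbon adjacent to the point of attachment. In the 3,5-difluorophenyl member the two fluorines stand on the two meta positions of the ring.

Products: each member gives a cyclopropene. Its three-membered ring has a saturated carbon bearing both carbene fluorines, and a double bond with the hydrogen at one end and the quaternary carbon at the other.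

The geometries come from B3LYP-D3(BJ)/def2-SVP for both levels; a gap is called only where it is larger than 1.0 kcal/mol; either member's barrier starts from the separated molecules; electronic energy and the gas phase hold for every barrier here. At B3LYP/def2-SVP the barrier is 9.6 kcal/mol for the 2-methoxyphenyl member and 10.2 kcal/mol for the 3,5-difluorophenyl member; at 0.6 kcal/mol apart the two are too close to call. The barriers at B3LYP-D3(BJ)/def2-SVP are 4.0 kcal/mol for the 2-methoxyphenyl member and 5.8 kcal/mol for the 3,5-difluorophenyl member; between the two lies a gap of 1.8 kcal/mol, the 2-methoxyphenyl member being the lower. Set against B3LYP/def2-SVP, B3LYP-D3(BJ)/def2-SVP moves the 2-methoxyphenyl member's barrier by -5.6 kcal/mol and the 3,5-difluorophenyl member's by -4.4 kcal/mol; taken as the 3,5-difluorophenyl member's barrier less the 2-methoxyphenyl member's, the gap is +0.6 kcal/mol at B3LYP/def2-SVP and +1.8 kcal/mol at B3LYP-D3(BJ)/def2-SVP, a move of 1.2 kcal/mol. Taking the counted pairs of the class together, 44 pairs of 32 reactions, by size, the median move is 4.4 kcal/mol for a barrier and 0.5 kcal/mol for a gap, and eight gaps of ten move by 0.8 kcal/mol or less; 12 of the pairs have a gap that is called at B3LYP/def2-SVP: at B3LYP-D3(BJ)/def2-SVP the order is kept in 10 of these, turned round in none and too close to call in 2; this pair is one of those counted. With a further pair of the class in view, the estimate of the gap at B3LYP-D3(BJ)/def2-SVP is the gap at B3LYP/def2-SVP, to within 0.8 kcal/mol in eight cases of ten; against a gap's 0.5 kcal/mol, a barrier's own median move is 4.4 kcal/mol: twice as much or more; none of these numbers says how accurate either level is. Here the gap moves by 1.2 kcal/mol and so lies beyond the 0.8 kcal/mol that eight of ten keep; at B3LYP/def2-SVP the two are too close to call; at B3LYP-D3(BJ)/def2-SVP the 2-methoxyphenyl member has the lower barrier.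

How often such an estimate holds was counted on some computed cases of the class; for further cases it may hold less often.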